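Every bond stays where it is on both sides of this step, and each ring keeps all of its substituents. We put the molecule on the board: `O(C)c1c[c:8]([c:1]([cH:7]c1)-[c:6]1[cH:4]c(-c2cc3c(cccc3)o2)nc([c:2]1[C:10]#N)OC)[O:9]C`. It is a pyridine ring joined through C6 to C1 of a benzene ring. The pyridine ring also holds a methoxy group beside its nitrogen and, on the other side of that nitrogen, a benzofuran attached through the carbon next to the furan oxygen. The benzene ring holds a further methoxy group opposite C1.

No bond forms or breaks: this is the passage of two joined aromatic rings through one plane. We let the benzene ring stay still on the board and spin the pyridine ring about C6-C1, with the benzofuran and the pyridine's methoxy group riding along as passengers. The origin of energies and coordinates is OrbMol v2, a neural network potential. Of the four atoms beside the axis, C8 bears a methoxy group, C7 bears a hydrogen, C2 bears a cyano group and C4 bears a hydrogen. Going through the plane brings C2 past C7 and C4 past C8. We keep the labels in view: C10 is the cyano carbon, O9 is the oxygen on C8, and H7 and H4 are the hydrogens on C7 and C4.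

Some things stay open on the board. How far does one ring turn from the other at rest? Does the axis bond stretch on the way through? Which atoms come nearest during the passage? How tall is the climb, and do the two ends sit level?

We start with the shape. In the first minimum the twist of one ring against the other is about 50°, at the saddle point 0°, in the second minimum about 50°. At the transition state the torsion C2-C6-C1-C8 comes to 180°. In the first minimum C6-C1 is 1.48 Å, at the saddle point 1.50 Å, in the second minimum 1.48 Å. The angle C6-C1-C7 stays at 121° throughout. The potential approximates ωB97M-V/def2-TZVPD. We now watch the two edges of the pyridine ring as it sweeps through. Where C2 passes C7, the nearest approach is C10···H7 at 2.08 Å. On the edge where C4 faces C8, the closest contact at the saddle point is H4···O9 at 1.95 Å.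

Now we write the energies beside the shapes. Gas-phase electronic energy is meant, counted from the first minimum. The molecule faces a climb of 8.3 kcal/mol to the saddle point. The barrier belongs to one starting conformer. The end lies at 0.1 kcal/mol against the start, which counts as level. Only this passage was computed, not the one that brings C2 past C8.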